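As drawn, the first partner `C[C:7](=[O:1])[C:2](C(F)(F)F)=[C:5]=[O:8]` carries a methyl group on the acyl carbon C7 and a trifluoromethyl group on C2, the carbon that lies between the acyl group and the ketene carbon C5. The second partner `C[CH:10]=[O:3]` is an aldehyde with a methyl group on C10. In the product `C[C:7]1=[C:2](C(F)(F)F)[C:5](=[O:8])[O:3][C@H:10](C)[O:1]1` two new bonds, O1-C10 and C5-O3, close a six-membered ring. C7-C2 rises to a double bond, while O1-C7, C2-C5 and C10-O3 each drop to a single bond.

The forecaster reasoned that the trifluoromethyl group would make C5 more electrophilic, and that attack of O3 on it would be helped accordingly. It reasoned that the two methyl groups would cost next to nothing, so the climb should be an easy one. The forecaster expected a clearly exothermic step, since a cumulene would turn into an ester carbonyl. It thought that the conjugation of the starting ketene and the two oxygen atoms on C10 would take back some of that gain, though it was mistaken about the oxygen atoms, since such a pair on a saturated carbon is normally stabilising.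

A convention is needed before any energy is quoted: unless something else is named, an energy here is an electronic energy at ωB97M-V/def2-TZVP on geometries from B3LYP-D3(BJ)/def2-SVP in the gas phase, and a barrier is counted from the separated molecules. For this saddle point the calculation gives a barrier in electronic energy above the separated molecules at ωB97M-V/def2-TZVP//B3LYP-D3(BJ)/def2-SVP in the gas phase that comes to 3.8 kcal/mol. On the height of the climb, the blind forecast of 10.0 kcal/mol for the barrier in electronic energy above the separated molecules at ωB97M-V/def2-TZVP//B3LYP-D3(BJ)/def2-SVP in the gas phase was 6.2 kcal/mol too high. The two sides of the equation are separated by a reaction energy in electronic energy between the separate, relaxed molecules of the two sides at ωB97M-V/def2-TZVP//B3LYP-D3(BJ)/def2-SVP in the gas phase that comes to -32.7 kcal/mol. The blind forecast of -29.0 kcal/mol for the reaction energy in electronic energy between the separate, relaxed molecules of the two sides at ωB97M-V/def2-TZVP//B3LYP-D3(BJ)/def2-SVP in the gas phase was 3.7 kcal/mol too high.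

The same saddle point can be quoted in other kinds of energy. With the vibrational ground level included, one obtains a barrier in electronic energy with zero-point energy above the separated molecules at ωB97M-V/def2-TZVP//B3LYP-D3(BJ)/def2-SVP in the gas phase that comes to 5.6 kcal/mol. Thermal terms lead to a barrier in enthalpy above the separated molecules at ωB97M-V/def2-TZVP//B3LYP-D3(BJ)/def2-SVP in the gas phase that comes to 4.9 kcal/mol. The free energy of activation is the difference in free energy between the transition state and the chosen starting point, enthalpy and entropy both counted at a stated temperature and standard state. Here it is a barrier in free energy (harmonic, 1 atm) above the separated molecules at ωB97M-V/def2-TZVP//B3LYP-D3(BJ)/def2-SVP in the gas phase that comes to 18.1 kcal/mol. Treating the low modes differently yields a barrier in free energy (low modes after Grimme, 1 atm) above the separated molecules at ωB97M-V/def2-TZVP//B3LYP-D3(BJ)/def2-SVP in the gas phase that comes to 18.6 kcal/mol. Changing the standard state of the harmonic value gives a barrier in free energy (harmonic, 1 M) above the separated molecules at ωB97M-V/def2-TZVP//B3LYP-D3(BJ)/def2-SVP in the gas phase that comes to 16.2 kcal/mol.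

The remaining choice is the starting point of the count. Taken from the associated pair, the optimised structures give a barrier in electronic energy above the complex of the two partners at ωB97M-V/def2-TZVP//B3LYP-D3(BJ)/def2-SVP in the gas phase that comes to 9.8 kcal/mol. In free energy the same zero gives a barrier in free energy (harmonic, 1 atm) above the complex of the two partners at ωB97M-V/def2-TZVP//B3LYP-D3(BJ)/def2-SVP in the gas phase that comes to 13.2 kcal/mol.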